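`C=CC(=O)[CH2:5][NH2:9]`

Let us start with what is drawn on the board. Both molecules are primary amines with a methylene carbon, C5, next to the nitrogen N9. C5 carries H5a and H5b, and in both members these two hydrogens leave as dihydrogen. H5a-H5b forms, while C5-H5a and C5-H5b break, and the three reacting atoms make a ring of three at the transition state. What remains is drawn with a negative formal charge on C5 and a positive one on N9. The acryloyl member is `C=CC(=O)[CH2:5][NH2:9]`, the isobutyl member is `CC(C)C[CH2:5][NH2:9]`. The one change is the group bonded directly to C5, an atom that gives up two bonds. In one case that neighbour is a carbonyl carbon with a vinyl group behind it, in the other a saturated chain.

Before we look at any number, we recall what a forecaster made of the structures alone. The forecaster reasoned that negative charge would build up on C5 as the hydrogens depart. It thought the carbonyl group with its vinyl extension would spread that charge out at the transition state. The saturated chain was expected to offer nothing of the kind. The nitrogen was expected to help both members alike. The forecaster expected the acryloyl member to have the lower barrier, with the gap carried by the direct attachment to C5.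

For the energies we fix our convention: the level is ωB97M-V/def2-TZVP//B3LYP-D3(BJ)/def2-SVP in the gas phase and the energies are given in electronic energy, unless something else is named; a barrier is counted from the minimum at the reactant end of the path. On the ordering, the blind forecast that the acryloyl member would have the lower barrier holds: the barrier in electronic energy above the minimum at the reactant end of the path at ωB97M-V/def2-TZVP//B3LYP-D3(BJ)/def2-SVP in the gas phase for the acryloyl member, 77.9 kcal/mol, is lower than that for the isobutyl member, 83.8 kcal/mol. As to the size of the difference, the blind forecast of 6.0 kcal/mol for the gap by which the acryloyl member would lie below the other, both barriers taken in electronic energy above the minimum at the reactant end of the path at ωB97M-V/def2-TZVP//B3LYP-D3(BJ)/def2-SVP in the gas phase, came out 0.1 kcal/mol too large, which counts as a hit. In the calculation, the barrier in electronic energy above the minimum at the reactant end of the path at ωB97M-V/def2-TZVP//B3LYP-D3(BJ)/def2-SVP in the gas phase of the acryloyl member lies 5.9 kcal/mol below that of the isobutyl member.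

Now we go to the two transition states, bond by bond. A word on the yardstick: by bond order is meant the Wiberg bond order in the IAO basis, at B3LYP-D3(BJ)/def2-SVP. We begin with the bonds on C5 itself. For C5-H5b, the share of its change in bond order that C5-H5b has made at the transition state of the isobutyl member, 53%, is smaller than that at the transition state of the acryloyl member, 70%. For its partner on the same carbon, the share of its change in bond order that C5-H5a has made at the transition state of the acryloyl member, 56%, is larger than that at the transition state of the isobutyl member, 35%. Then the new bond between the two hydrogens, where the share of its change in bond order that H5a-H5b has made at the transition state of the acryloyl member, 55%, is larger than that at the transition state of the isobutyl member, 34%.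

Within each member we can ask how the bonds stand against one another. At the transition state of the acryloyl member, C5-H5a and H5a-H5b are about equally far along, and at the transition state of the acryloyl member, C5-H5b is further along than H5a-H5b. Turning to the other one, at the transition state of the isobutyl member, C5-H5a and H5a-H5b are about equally far along, and at the transition state of the isobutyl member, C5-H5a is less advanced than C5-H5b.

Averaged over the ring, the mean share of their change in bond order that the three forming and breaking bonds have made at the transition state of the isobutyl member, 41%, is smaller than that at the transition state of the acryloyl member, 60%. By that measure the transition state of the acryloyl member is late, whereas the transition state of the isobutyl member is central. On the evenness of the changes, the synchronicity at the transition state of the isobutyl member, 0.85, is smaller than that at the transition state of the acryloyl member, 0.92.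

The ends of the two paths come next on the board. The computed step shows a reaction energy for the acryloyl member of 60.0 kcal/mol in electronic energy between the minima at the two ends of the path at ωB97M-V/def2-TZVP//B3LYP-D3(BJ)/def2-SVP in the gas phase. Its counterpart shows a reaction energy for the isobutyl member of 59.0 kcal/mol in electronic energy between the minima at the two ends of the path at ωB97M-V/def2-TZVP//B3LYP-D3(BJ)/def2-SVP in the gas phase.

How does the progress of C5-H5a go with the barrier in this pair?

In this pair the lower barrier in electronic energy above the minimum at the reactant end of the path at ωB97M-V/def2-TZVP//B3LYP-D3(BJ)/def2-SVP in the gas phase goes with the larger share of its change in bond order that C5-H5a has made at the transition state.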